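`O[C:6](O)=[O:7].C[C:3](=O)[NH2:1]`

Which bonds have to be made and broken among N1, C3, C6 and O7 in `O[C:6](O)=[O:7].C[C:3](=O)[NH2:1]>>C[C:3](=O)[O:7][C:6](O)(O)[NH2:1]`? A carbon-nitrogen bond forms, a carbon-oxygen bond forms, a carbon-nitrogen bond breaks and a carbon-oxygen double bond becomes a single bond: this step and the other members of its class, steps that start from two molecules, taken from a public data set and computed anew, share this pattern of bonds. The class takes in which changing bonds share an atom and leaves out all else in a structure; in size the members go up to 10 non-hydrogen atoms.

What are the two molecules? The first is carbonic acid, `O[C:6](O)=[O:7]`: C6 carries two hydroxyl groups and is double-bonded to O7. The second is acetamide, `C[C:3](=O)[NH2:1]`: C3 carries a methyl group, is double-bonded to its carbonyl oxygen and is singly bonded to N1, the nitrogen of an amino group with two hydrogens.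

What happens to each of the four bonds? N1-C6 is the new carbon-nitrogen bond, and C3-O7 is the new carbon-oxygen bond. C3-N1 breaks, and C6-O7 drops to a single bond.

What is new in the product? The product, `C[C:3](=O)[O:7][C:6]([NH2:1])(O)O`, is one molecule in which C3 bears O7 in place of N1, beside its methyl group and carbonyl oxygen. C6 now bears four singly bonded substituents: two hydroxyl groups, the amino nitrogen N1 and O7, which links C6 to C3.

What do the reacting atoms form at the saddle point? There N1, C3, O7 and C6 make up a ring of four atoms, in that sequence.

Both barriers count from the separated molecules, at B3LYP-D3(BJ)/def2-SVP, with geometries and harmonic frequencies of that level, as ideal gases at 298.15 K and 1 atm each; in this class two molecules meet at the saddle point. To the electronic barrier are added the changes in zero-point energy and thermal enthalpy and the entropy term, which is minus the temperature times the change in entropy. A correction of +14.0 kcal/mol leads from this step's barrier of 42.0 kcal/mol in electronic energy to 56.0 kcal/mol in free energy. Taken alone the entropy term amounts to +14.2 kcal/mol; joining two freely moving molecules into one unit at the saddle point trades translation and rotation for vibration. 120 steps of the class are counted: their median correction is +14.0 kcal/mol, and four of five run from +11.8 kcal/mol to +15.4 kcal/mol; this step's correction lies inside that range. On a further step of the class add 14.0 kcal/mol to the electronic barrier and keep a margin of 2.2 kcal/mol: that held in at least four of five counted steps. Checked on this step itself: 56.0 kcal/mol from the rule, 56.0 kcal/mol from the calculation, a distance of 0.0 kcal/mol, inside the margin.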